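One bond has to be made and one has to be broken in `C[Si](C)(C)C/[CH:1]=[CH:8]/[CH2:6][O:5][CH:7]=[CH2:2]>>C[Si](C)(C)C[C@H:1]([CH2:2][CH:7]=[O:5])[CH:8]=[CH2:6]`: C2-C1 forms and O5-C6 breaks. Read from the labels, the reactant is a chain: C2 is the terminal methylene carbon of a vinyl group and is double-bonded to C7, C7 carries O5, O5 is joined to the methylene carbon C6, C6 is joined to C8, and C8 is double-bonded to C1. C1 carries a methylene group that bears the trimethylsilyl group, and the double bond C8-C1 is drawn trans. Along this run of six atoms, C2 and C1 are the two ends, and O5-C6 is the middle bond. The new bond joins the ends of the run and the broken bond cuts it in the middle, so the other four bonds have to change their order. C7-O5 rises to a double bond, and O5 ends as the carbonyl oxygen of an aldehyde. C6-C8 rises to a double bond, and C6 becomes the terminal methylene carbon of a new vinyl group on C8. C2-C7 drops to a single bond, and C8-C1 drops to a single bond. In the product, C1 is a stereocentre with four different groups: a hydrogen, the silylmethyl group, the vinyl group of C8 and C6, and the methylene carbon C2, which is joined to the aldehyde carbon C7. Reactant and product are neutral as drawn, and the silicon atom stays on its methylene group, outside the run of six atoms. At the saddle point of this step the reacting atoms form a ring of six atoms in a chair.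

Energies are electronic, at B3LYP-D3(BJ)/def2-SVP; the barrier is counted from the minimum at the reactant end of the path; each number in a solvent rests on single points at the gas-phase geometries and is set against the gas phase; 0.5 kcal/mol or less counts as about the same. For this step the calculation finds a barrier of 25.6 kcal/mol in the gas phase. In acetonitrile the conductor-like model lowers the barrier by 1.2 kcal/mol and SMD lowers it by 0.8 kcal/mol. In toluene the conductor-like model lowers the barrier by 0.6 kcal/mol and SMD lowers it by 0.5 kcal/mol: the second counts as about the same as in the gas phase. In the conductor-like model the barrier comes out 0.6 kcal/mol lower in acetonitrile than in toluene. The charges are IAO charges. The labelled atoms are the six atoms of the run as drawn, C2, C7, O5, C6, C8 and C1: at them C2-C1 forms, O5-C6 breaks, C7-O5 and C6-C8 rise to double bonds, and C2-C7 and C8-C1 drop to single bonds. The labelled atoms bear 0.17 e more charge, whatever its sign, at the transition state than at the reactant end of the path. In every 100 steps computed alike whose labelled atoms bear over 0.10 e more charge, signs aside, at the transition state, acetonitrile in the conductor-like model lowers the barrier in 64, raises it in 16 and leaves it about the same in 20: this step belongs to the 64 with the lower barrier; in SMD acetonitrile lowers this step's barrier.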